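The drawing puts a nitrogen with two further nitrogens on it and a hydroxyl group on neighbouring carbons, with a methyl group on the carbon that holds the nitrogen: `C[CH:8]([N:2](N)N)[CH2:6][OH:4]>>C[CH:8]([OH:4])[CH2:6][N:2](N)N`. This step is classed by the bonds that change in it: a carbon-nitrogen bond forms, a carbon-oxygen bond forms, a carbon-nitrogen bond breaks and a carbon-oxygen bond breaks; the other members are steps that start from one molecule, taken from two public data sets and computed anew, that share this pattern. The class takes in which changing bonds share an atom and leaves out all else in a structure; in size the members go up to 10 non-hydrogen atoms. The reactant is an open three-carbon chain with no ring in it. C8 is the middle carbon of that chain: it carries the methyl group, one hydrogen and N2. C6 is the end carbon, a methylene, and it carries O4, so the starting alcohol is a primary one. N2 is the central atom of a chain of three nitrogens: besides C8 it bears two amino groups, and it has no hydrogen of its own. Four bonds change in this one step. C8-N2 breaks and C6-O4 breaks; C6-N2 forms and C8-O4 forms. At the saddle point the reacting atoms C6, C8, N2 and O4 form a ring of four atoms. In the product C8 bears O4, now a secondary alcohol, and the methylene C6 bears N2 with its two amino groups. Electronic energies in the gas phase, barriers from the minimum at the reactant end of the path; both levels on geometries from B3LYP-D3(BJ)/def2-SVP. This step's barrier is 93.3 kcal/mol at M06-2X/def2-TZVP and 90.1 kcal/mol at ωB97M-V/def2-TZVP: it moves by -3.2 kcal/mol. Its class, 107 steps computed alike, has a median of -2.1 kcal/mol for that change, with eight of ten from -3.6 kcal/mol to -0.8 kcal/mol: this step lies inside that span. The barrier at ωB97M-V/def2-TZVP of a next step computed alike is estimated by its barrier at M06-2X/def2-TZVP with the class's median added, give or take 1.5 kcal/mol: the sum lay that near in eight of ten or more of the steps counted. With nothing added this step's barriers at M06-2X/def2-TZVP and at ωB97M-V/def2-TZVP lie 3.2 kcal/mol apart; once the median is added the distance is 1.1 kcal/mol (the sum: 91.2 kcal/mol): within the allowance. This step belongs to the 107 steps counted.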